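As drawn, the step joins an unsaturated aldehyde and a cyclic enol ether: `[CH2:7]=[CH:1][CH:3]=[O:6].C1CO[CH:2]=[CH:9]C1>>C1CO[C@@H:2]2[O:6][CH:3]=[CH:1][CH2:7][C@@H:9]2C1`. In `[CH2:7]=[CH:1][CH:3]=[O:6]` the chain runs from the methylene end C7 through C1 to the aldehyde carbon C3, which carries one hydrogen and the doubly bonded oxygen O6. The double bond C7-C1 and the carbon-oxygen double bond C3-O6 are joined by the single bond C1-C3, so these four atoms make up one conjugated chain with a carbon at one end and an oxygen at the other. In `[CH:9]1=[CH:2]OCCC1` a six-membered ring holds one oxygen, three methylene groups and the double bond C9-C2. The ring oxygen sits directly on C2, while C9 is bonded to a ring methylene group. Each of these two alkene carbons carries one hydrogen and no further substituent.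

Now the product `[CH:1]1=[CH:3][O:6][C@H:2]2OCCC[C@H:9]2[CH2:7]1` can be read against the reactants. The methylene end of the chain is bonded to the ring carbon C9, and the oxygen end is bonded to the ring carbon C2, so C7-C9 forms and O6-C2 forms. C2 therefore carries two oxygens, O6 and the ring oxygen. The three drawn double bonds of the reactants are all gone: C7-C1, C3-O6 and C9-C2 each drop to a single bond, and C1-C3 rises to a double bond. The one double bond of the product thus lies between C1 and C3, with O6 attached to C3. No bond breaks outright, and no atom is lost. The product has two six-membered rings that share the bond between C9 and C2, and both of these carbons are drawn with a defined configuration. At the saddle point the reacting atoms C7, C1, C3, O6, C2 and C9 form a ring of six atoms, and the arrangement is exo.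

Energies are electronic, at B3LYP-D3(BJ)/def2-SVP; the barrier is counted from the complex of the two partners; each number in a solvent rests on single points at the gas-phase geometries and is set against the gas phase; 0.5 kcal/mol or less counts as about the same. The calculation finds a barrier of 21.2 kcal/mol in the gas phase for this step. In acetonitrile the conductor-like model lowers the barrier by 2.5 kcal/mol and SMD lowers it by 2.3 kcal/mol. In toluene the conductor-like model lowers the barrier by 1.3 kcal/mol and SMD lowers it by 0.8 kcal/mol. In the conductor-like model the barrier comes out 1.2 kcal/mol lower in acetonitrile than in toluene. The charges are IAO charges. The labelled atoms are C7, C1, C3 and O6 of the aldehyde chain and C2 and C9 of the ring alkene, and at them C7-C9 and O6-C2 form, C1-C3 rises to a double bond, and C7-C1, C3-O6 and C9-C2 each drop to a single bond. At the transition state the labelled atoms bear 0.14 e more charge, signs aside, than at the reactant end of the path. Of every 100 steps computed alike whose labelled atoms bear over 0.10 e more charge, signs aside, at the transition state, acetonitrile in the conductor-like model lowers the barrier in 64, leaves it about the same in 20 and raises it in 16: this step is one of the 64 with the lower barrier; in SMD acetonitrile lowers this step's barrier.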